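A: Start with the drawing. In the cyclopropyl member, `C1CC1[C@@H]1C[C@H:4]2[CH:3]=[CH:2][C@@H:8]1[N:1]=[N:7]2`, N1 and N7 form a two-atom bridge between C4 and C8, and C2 and C3 carry the ring double bond. The cyclopropyl group sits on a saturated carbon bonded to C8. That carbon is next to a reacting atom and keeps all of its own bonds.

B: And the partner?

A: `CC(=O)N(C)[C@@H]1C[C@H:4]2[CH:3]=[CH:2][C@@H:8]1[N:1]=[N:7]2` carries the acetyl(methyl)amino group on that same carbon, attached through the group's nitrogen. The two molecules differ in this one group.

B: What happens to them?

A: The step as drawn is `C1CC1[C@@H]1C[C@H:4]2[CH:3]=[CH:2][C@@H:8]1[N:1]=[N:7]2>>C1CC1[C@@H]1C[CH:4]=[CH:3][CH:2]=[CH:8]1.[N:7]#[N:1]`. C4-N7 and N1-C8 break and dinitrogen leaves. C4-C3 and C8-C2 each rise to a double bond and N1-N7 to a triple bond, while C2-C3 drops to a single bond. The product is a six-membered carbon ring with two ring double bonds.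

B: What would one expect from these structures alone?

A: The forecaster reasoned that a group on a saturated carbon could not conjugate with the developing diene. It reasoned that the group could act only through induction and through its size. The forecaster expected the amide nitrogen to draw density away from C8 and weaken N1-C8. It also expected the flattening ring to give that group some relief. To the forecaster, the cyclopropyl group should act as a plain alkyl baseline. The forecaster expected the acetyl(methyl)amino member to have the lower barrier, and it guessed a definite gap between the two. What follows is electronic energy at ωB97M-V/def2-TZVP on geometries from B3LYP-D3(BJ)/def2-SVP in the gas phase wherever nothing else is named, with each barrier counted from the reactant at its lowest located minimum. As to the ordering of the two members, the blind forecast that the acetyl(methyl)amino member would have the lower barrier does not hold: the barrier in electronic energy above the reactant at its lowest located minimum at ωB97M-V/def2-TZVP//B3LYP-D3(BJ)/def2-SVP in the gas phase for the cyclopropyl member, 10.3 kcal/mol, is lower than that for the acetyl(methyl)amino member, 12.2 kcal/mol. The blind forecast of 1.2 kcal/mol for the gap by which the acetyl(methyl)amino member would lie below the other, both barriers taken in electronic energy above the reactant at its lowest located minimum at ωB97M-V/def2-TZVP//B3LYP-D3(BJ)/def2-SVP in the gas phase, came out 3.1 kcal/mol too large.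

B: Stated as one difference?

A: In the calculation, the barrier in electronic energy above the reactant at its lowest located minimum at ωB97M-V/def2-TZVP//B3LYP-D3(BJ)/def2-SVP in the gas phase of the acetyl(methyl)amino member lies 1.9 kcal/mol above that of the cyclopropyl member.

B: The group stands next to C8. What does N1-C8 look like at each transition state, beside C4-N7?

A: C4-N7 at the transition state of the cyclopropyl member, 1.83 Å, and N1-C8, 1.82 Å, are about the same. Over in the acetyl(methyl)amino member, C4-N7 at the transition state of the acetyl(methyl)amino member, 1.83 Å, and N1-C8, 1.84 Å, are about the same. By bond order is meant the Wiberg bond order in the IAO basis, at B3LYP-D3(BJ)/def2-SVP.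

B: Within each member, how do the two bonds stand?

A: At the transition state of the cyclopropyl member, C4-N7 and N1-C8 are about equally far along, and at the transition state of the acetyl(methyl)amino member, N1-C8 and C4-N7 are about equally far along.

B: And the point on the path?

A: The transition state is early in both members. Set side by side, the two members are about the same in the C4-N7 distance, the N1-C8 distance, the mean share of their change in bond order that the two breaking bonds have made and the synchronicity, all at the transition state.

B: Where does the step end?

A: With dinitrogen released and the diene formed, the reaction energy in electronic energy between the separate, relaxed molecules of the two sides at ωB97M-V/def2-TZVP//B3LYP-D3(BJ)/def2-SVP in the gas phase for the acetyl(methyl)amino member, -39.1 kcal/mol, is lower than that for the cyclopropyl member, -37.5 kcal/mol.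

B: And the pair at the level used for the geometries?

A: The barrier in electronic energy above the reactant at its lowest located minimum at B3LYP-D3(BJ)/def2-SVP in the gas phase for the cyclopropyl member, 6.8 kcal/mol, is lower than that for the acetyl(methyl)amino member, 8.3 kcal/mol.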